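Let us put the two reactants on the board, `C/[C:2](O[CH:4]=[O:1])=[C:6](\N)[OH:9]` and methane, `[CH4:7]`, and read what sits where. C2 is one carbon of a double bond; it carries a methyl group and the ester oxygen that ties it to the formyl carbon C4. C4 bears one hydrogen and the carbonyl oxygen O1. The other alkene carbon, C6, carries an amino group and the hydroxyl oxygen O9 with its hydrogen H9. Methane brings C7 and H7.

Now the product, `C[CH:2](O[CH:4]([OH:1])[CH3:7])[C:6](N)=[O:9]`. Three bonds are new and two are gone. C2-H7 forms. C4-C7 forms. O1-H9 forms. C7-H7 breaks, and O9-H9 breaks. In the drawings C4-O1 drops to a single bond, C6-O9 rises to a double bond, and C2-C6 drops to a single bond. The reacting atoms close a ring of eight at the saddle point, so both hydrogen transfers and the new carbon-carbon bond belong to one ring.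

What would we guess from the drawings alone? The forecaster reasoned that methane offers an unpolarised bond to hydrogen with nothing to stabilise its cleavage. It reasoned that the formyl carbon should be only a weak electrophile, because the ester oxygen and the amino enol would feed electrons toward it. The forecaster judged that H7 is not acidic, so charge separation could not help. The forecaster therefore expected a very costly climb, even though it thought the product should be stabilised by the amide and the new carbon-carbon bond. For the geometry, the forecaster expected the hydroxyl hydrogen to be displaced toward O1 while the carbon-carbon contact would still be long, so that the proton transfer would be the more advanced of the two changes.

Now we look at the saddle point itself. The calculation gives lengths of 1.42 Å for C2-H7 and 2.28 Å for C4-C7 and 1.04 Å for O1-H9 and 1.39 Å for C7-H7 and 1.50 Å for O9-H9 at the transition state. On the carbon-carbon distance, the forecast of 2.15 Å for C4-C7 came out 0.13 Å too short, which counts as a hit. On the hydroxyl bond, the forecast of 1.25 Å for O9-H9 came out 0.25 Å too short.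

How far has each bond come? A word on definitions before we answer: bond orders are Wiberg bond orders in the IAO basis and charges are IAO charges, at B3LYP-D3(BJ)/def2-SVP on the data set's geometries. For the proton on the oxygen side, O9-H9 has made 80% of its change in bond order at the transition state, and O1-H9 has made 78% of its change in bond order. For the methane hydrogen, C7-H7 has made 52% of its change in bond order, and C2-H7 has made 48% of its change in bond order. The carbon-carbon bond is next: C4-C7 has made 33% of its change in bond order. On the forecaster's comparison, the blind forecast that O9-H9 would be further along than C4-C7 at the transition state holds: O9-H9 is further along than C4-C7 at the transition state. Over the whole set, on average the several forming and breaking bonds stand at 58% of their change in bond order at the transition state, and the transition state is central.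

Where does the charge sit on the methyl fragment and its target? The calculation gives C7 with a charge of -0.60 e at the transition state and C4 with a charge of 0.35 e. The skeleton of the enol can be asked too: the calculation gives a C6-O9 bond order of 1.50 and a C2-C6 bond order of 1.08.

Only now the energies, and the convention comes with them: barriers are counted from the separate reactants, each as the data set optimised it on its own; unless something else is named they are given in electronic energy, in the gas phase, at B3LYP-D3/TZVP. The energies are the RGD1 data set's own, at B3LYP-D3/TZVP; the set assigned the saddle point to this reaction with a trained classifier and reports no path followed from it at a DFT level; bond orders and charges are ours, at B3LYP-D3(BJ)/def2-SVP on the data set's geometries. The calculation gives a 49.1 kcal/mol barrier in electronic energy at B3LYP-D3/TZVP in the gas phase (above the separate reactants, each as the data set optimised it on its own). Set against that, the blind forecast of 75.0 kcal/mol for the barrier in electronic energy at B3LYP-D3/TZVP in the gas phase (above the separate reactants, each as the data set optimised it on its own) came out 25.9 kcal/mol too high. How do the two sides compare? The calculation gives a reaction energy of -25.8 kcal/mol in electronic energy at B3LYP-D3/TZVP in the gas phase (between the molecules of the two sides, each as the data set optimised it on its own). For the way back, the calculation gives a reverse barrier of 75.0 kcal/mol in electronic energy at B3LYP-D3/TZVP in the gas phase (above the product as the data set optimised it on its own).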